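One bond has to be made in `C[C:4]#[N+:2][C-:6](c1ccoc1)[CH:7]=[CH2:8]>>C[C:4]1=[N:2][C:6](c2ccoc2)=[CH:7][CH2:8]1`: C4-C8 forms between the two ends of a chain of five atoms, and no bond has to be broken outright. The reactant is a neutral open-chain molecule with two formal charges, positive on N2 and negative on C6. N2 is triply bonded to C4, and C4 bears a methyl group. C6 is the carbanion carbon: it is bonded to N2 and bears a furan ring and a vinyl group, of which C7 is the inner carbon and C8 the methylene end. Along the chain, C4-N2 drops to a double bond, C6-C7 rises to a double bond and C7-C8 drops to a single bond. The formal charges on N2 and C6 disappear in the same step. The product is an uncharged molecule with a new five-membered ring, in which the former vinyl end stands as a methylene group between two ring carbons. A card (a summary in numbers, counted over reactions of one class) of this reaction's class rests on 42 reactions that we have computed ourselves; each is, as drawn, a 1,5-electrocyclisation of a C-vinyl nitrile ylide; without exception they start from a C-vinyl nitrile ylide with methyl on the nitrile carbon and a second group on the carbanion carbon. The level is ωB97M-V/def2-TZVP//B3LYP-D3(BJ)/def2-SVP in the gas phase, the energies are electronic, and a barrier counts from the minimum at the reactant end of the path. The barriers on the card centre on a median of 8.9 kcal/mol and, for eight of ten, stay between 7.8 kcal/mol and 9.3 kcal/mol. How far the median of the others carries as an estimate, the members show: left out in turn and given it, they are missed by 0.4 kcal/mol on the mean; for 98% of them it lies within two kcal/mol. The card's estimate for this reaction, made without it, comes to 8.9 kcal/mol. This reaction's barrier from the calculation itself is 8.8 kcal/mol. Against the card's middle eight tenths this barrier lies inside the span. The estimate stands 0.1 kcal/mol too high, which is smaller than the 0.4 kcal/mol that the card errs by on the mean. At the saddle point, eight of ten of the card's reactions show C4-C8 at 2.41 Å to 2.47 Å; estimate 2.43 Å, calculation 2.44 Å.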